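Before any barrier is quoted, what do the structures themselves show? The step as drawn is `O=[C:6]=[C:5](Cl)Cl.Clc1cccc(C[C:8]#[CH:1])c1>>O=[C:6]1[C:5](Cl)(Cl)[C:8](Cc2cccc(Cl)c2)=[CH:1]1`. C6 carries the oxygen through a double bond and is double-bonded to C5, and C5 bears two chlorine atoms. C1 is the alkyne end and carries one hydrogen. C8 carries a methylene group joined to a chlorinated benzene ring. C5-C8 and C6-C1 are the two bonds that must form, and C5-C6 drops to a single bond. C1-C8, a triple bond as drawn, stands as a double bond in the product. The product holds a four-membered ring. The step drawn here, read from left to right, is a [2+2] cycloaddition of a ketene with an alkyne to a cyclobutenone.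

Which number, then, is the barrier of this step, and how far do the other candidates stand from it? A sceptic asks first what each number is counted in. Here the level is ωB97M-V/def2-TZVP//B3LYP-D3(BJ)/def2-SVP in the gas phase, energies are told in electronic energy and a barrier is measured from the separated molecules, save where something else is named. On that footing the calculation finds a barrier that comes to 13.9 kcal/mol in electronic energy above the separated molecules at ωB97M-V/def2-TZVP//B3LYP-D3(BJ)/def2-SVP in the gas phase.

Does zero-point energy alter the picture? Adding it brings a barrier that comes to 14.2 kcal/mol in electronic energy with zero-point energy above the separated molecules at ωB97M-V/def2-TZVP//B3LYP-D3(BJ)/def2-SVP in the gas phase. Going from electronic energy to electronic energy with zero-point energy at B3LYP-D3(BJ)/def2-SVP in the gas phase moves the barrier, counted from the separated molecules, by 0.3 kcal/mol: the two values count as about the same.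

What of the enthalpy? The enthalpy of activation is the enthalpy difference between the saddle point and the separated molecules, which adds zero-point and thermal terms to the electronic energy difference. Here the saddle point stands at a barrier that comes to 13.9 kcal/mol in enthalpy above the separated molecules at ωB97M-V/def2-TZVP//B3LYP-D3(BJ)/def2-SVP in the gas phase. Going from electronic energy to enthalpy at B3LYP-D3(BJ)/def2-SVP in the gas phase moves the barrier, counted from the separated molecules, by 0.0 kcal/mol: the two values count as about the same.

The free energy is the next thing to ask for. The harmonic treatment brings a barrier that comes to 26.7 kcal/mol in free energy (harmonic, 1 atm) above the separated molecules at ωB97M-V/def2-TZVP//B3LYP-D3(BJ)/def2-SVP in the gas phase. Going from electronic energy to free energy (harmonic, 1 atm) at B3LYP-D3(BJ)/def2-SVP in the gas phase raises the barrier, counted from the separated molecules, by 12.8 kcal/mol.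

Does the handling of the low modes matter? Treating them after Grimme brings a barrier that comes to 28.0 kcal/mol in free energy (low modes after Grimme, 1 atm) above the separated molecules at ωB97M-V/def2-TZVP//B3LYP-D3(BJ)/def2-SVP in the gas phase. Going from electronic energy to free energy (low modes after Grimme, 1 atm) at B3LYP-D3(BJ)/def2-SVP in the gas phase raises the barrier, counted from the separated molecules, by 14.1 kcal/mol.

And the standard state? With harmonic modes, the molar state brings a barrier that comes to 24.8 kcal/mol in free energy (harmonic, 1 M) above the separated molecules at ωB97M-V/def2-TZVP//B3LYP-D3(BJ)/def2-SVP in the gas phase. With the low modes after Grimme, it brings a barrier that comes to 26.1 kcal/mol in free energy (low modes after Grimme, 1 M) above the separated molecules at ωB97M-V/def2-TZVP//B3LYP-D3(BJ)/def2-SVP in the gas phase. For these two, going from electronic energy to free energy (harmonic, 1 M) at B3LYP-D3(BJ)/def2-SVP in the gas phase raises the barrier, counted from the separated molecules, by 10.9 kcal/mol, and going from electronic energy to free energy (low modes after Grimme, 1 M) at B3LYP-D3(BJ)/def2-SVP in the gas phase raises the barrier, counted from the separated molecules, by 12.2 kcal/mol.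

One question remains on the barrier: what happens when the structures stay and the method changes? The barrier in electronic energy above the separated molecules in the gas phase, always with the saddle point and the minima on both sides as optimised at B3LYP-D3(BJ)/def2-SVP, comes to 7.4 kcal/mol at B3LYP-D3(BJ)/def2-SVP, 7.6 kcal/mol at PBE0-D3(BJ)/def2-TZVP, 12.5 kcal/mol at ωB97X-D/6-311+G(d,p), 14.5 kcal/mol at ωB97X-D/def2-TZVP and 13.9 kcal/mol at ωB97M-V/def2-TZVP. How far does each stand from the method that produced the geometries? Take them in turn. From B3LYP-D3(BJ)/def2-SVP to PBE0-D3(BJ)/def2-TZVP//B3LYP-D3(BJ)/def2-SVP the barrier, counted from the separated molecules, moves by 0.2 kcal/mol: the two values count as about the same; both barriers are in electronic energy in the gas phase. Next, from B3LYP-D3(BJ)/def2-SVP to ωB97X-D/6-311+G(d,p)//B3LYP-D3(BJ)/def2-SVP the barrier, counted from the separated molecules, rises by 5.1 kcal/mol; both barriers are in electronic energy in the gas phase. Then, from B3LYP-D3(BJ)/def2-SVP to ωB97X-D/def2-TZVP//B3LYP-D3(BJ)/def2-SVP the barrier, counted from the separated molecules, rises by 7.1 kcal/mol; both barriers are in electronic energy in the gas phase.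

Where does the step lead? The path shows a -51.3 kcal/mol reaction energy in electronic energy between the minima at the two ends of the path at B3LYP-D3(BJ)/def2-SVP in the gas phase. The step ends with a -51.6 kcal/mol reaction energy in electronic energy between the minima at the two ends of the path at ωB97M-V/def2-TZVP//B3LYP-D3(BJ)/def2-SVP in the gas phase.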